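The reactant `N#[C:6]/[C:1](N)=[C:4](/N)[C:7](=O)O` is an alkene whose two carbons, C1 and C4, each carry an amino group. C1 also bears the cyano carbon C6, and C4 bears the carboxylic acid carbon C7. The products are `N#[C:6][C:7](=O)O`, in which the cyano group is attached directly to the acid carbon, and `N[C:1]#[C:4]N`, in which C1 and C4 keep only their amino groups. Reading one side against the other gives the list of changes. C7-C6 forms. C1-C6 breaks, and C7-C4 breaks. The bond C4-C1, drawn double in the reactant, is drawn triple in the product. The four reacting atoms C1, C4, C7 and C6 form a ring of four atoms at the transition state.

The drawn structures leave several things open. How high is the barrier for exchanging these bonds across the four atoms? Where on the path does the transition state lie? Which of the changing bonds has come how far there, and is there a sequence among them? Does the path pass through an intermediate?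

Some conventions are needed to follow the path: charges are IAO charges and bond orders are Wiberg bond orders in the IAO basis. For the energies, the level is B3LYP-D3(BJ)/def2-SVP in the gas phase and the energies are given in electronic energy, unless something else is named; a barrier is counted from the minimum at the reactant end of the path.

The place to look at is the top of the profile, with attention to the cyano carbon C6 and its distances to C1 and to C7, and to the link that still holds C7 on C4. In the calculation, at 45% of the stretch of the path in which the bonds change the electronic energy at B3LYP-D3(BJ)/def2-SVP in the gas phase is 94.6 kcal/mol above the minimum at the reactant end of the path, with C7-C6 at 1.84 Å (bond order 0.53), C7-C4 at 1.54 Å (0.85), C1-C6 at 2.26 Å (0.18). This is the saddle point itself: the transition state comes at 45% of the stretch of the path in which the bonds change. By the measure of bond progress, judged by how far the bond changes have come, the transition state is central.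

The climb to this point amounts to a 94.6 kcal/mol barrier in electronic energy above the minimum at the reactant end of the path at B3LYP-D3(BJ)/def2-SVP in the gas phase. A single-point energy on the same geometries yields a 92.3 kcal/mol barrier in electronic energy above the minimum at the reactant end of the path at ωB97M-V/def2-TZVP//B3LYP-D3(BJ)/def2-SVP in the gas phase.

Beyond the saddle point the atom to watch is C7. It is now bound to C6 and to C4, and the diaminoalkyne is set free only when the acid carbon lets go of C4. On the product side, at 74% of the stretch of the path in which the bonds change the electronic energy at B3LYP-D3(BJ)/def2-SVP in the gas phase is 78.7 kcal/mol above the minimum at the reactant end of the path, with C7-C6 at 1.51 Å (bond order 0.92), C7-C4 at 1.79 Å (0.56), C1-C6 at 2.70 Å (0.01).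

What remains is the question of sequence and of an intermediate. On the shape of the profile, the path runs in one stage. For the new bond and the bond that holds the acid carbon on the alkene, the computed bond orders settle the sequence: along the path C7-C6 changes before C7-C4. For the two bonds that are given up, along the path C1-C6 changes before C7-C4.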